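Notes to self on this cycloaddition, starting from the drawings. The three-atom partner is `[CH:2]#[N+:1][O-:5]`: C2 carries one hydrogen and is triply bonded to N1, N1 bears the formal positive charge, O5 the formal negative one. The other partner is `C=CCOC(=O)[CH:3]=[CH2:8]`. It has two alkene units. The one that reacts is C3 and C8, where C3 sits directly on the ester carbonyl carbon and C8 is the terminal methylene end. The other alkene, in the allyl group on the ester oxygen, appears unchanged in the product `C=CCOC(=O)[C@@H:3]1[O:5][N:1]=[CH:2][CH2:8]1`.

What has to happen, read off both sides: C2-C8 forms and O5-C3 forms, so the oxygen end goes to the carbon that holds the ester group and the carbon end goes to the methylene. C2-N1 drops to a double bond, and C8-C3 drops to a single bond. The product ring as drawn has five members, with C3 as a new stereocentre next to the ring oxygen. At the saddle point the reacting atoms form a ring of five atoms, and the ester carbonyl group is turned s-cis to the reacting double bond beside it.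

The saddle point and the minima on both sides were optimised at B3LYP-D3(BJ)/def2-SVP; every other level is a single point on those structures. Convention for everything below: energies are given in electronic energy at B3LYP-D3(BJ)/def2-SVP in the gas phase, unless something else is named, and a barrier is counted from the separated molecules.

Questions to keep open. What does the choice of level do to the barrier of this one step? By how many kcal/mol, and in which direction?

Shifts come ahead of the absolute numbers, taking the levels by name. To start, going from B3LYP-D3(BJ)/def2-SVP to PBE0-D3(BJ)/def2-TZVP//B3LYP-D3(BJ)/def2-SVP, in electronic energy in the gas phase, raises the barrier, counted from the separated molecules, by 1.5 kcal/mol. For the next one, going from B3LYP-D3(BJ)/def2-SVP to ωB97M-V/def2-TZVP//B3LYP-D3(BJ)/def2-SVP, in electronic energy in the gas phase, raises the barrier, counted from the separated molecules, by 4.7 kcal/mol. Then the two entries that share a name but differ in basis set: going from B3LYP-D3(BJ)/def2-SVP to ωB97X-D/6-311+G(d,p)//B3LYP-D3(BJ)/def2-SVP, in electronic energy in the gas phase, raises the barrier, counted from the separated molecules, by 4.9 kcal/mol. And with the other basis set, going from B3LYP-D3(BJ)/def2-SVP to ωB97X-D/def2-TZVP//B3LYP-D3(BJ)/def2-SVP, in electronic energy in the gas phase, raises the barrier, counted from the separated molecules, by 6.1 kcal/mol.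

Now the barriers themselves, same order: with the saddle point and the minima on both sides kept as optimised at B3LYP-D3(BJ)/def2-SVP, the barrier in electronic energy above the separated molecules in the gas phase comes to 6.8 kcal/mol at B3LYP-D3(BJ)/def2-SVP, 8.3 kcal/mol at PBE0-D3(BJ)/def2-TZVP, 11.6 kcal/mol at ωB97M-V/def2-TZVP, 11.7 kcal/mol at ωB97X-D/6-311+G(d,p) and 12.9 kcal/mol at ωB97X-D/def2-TZVP.

How much energy does the step release? Reaction energies get their own paragraph. At the geometry's own level the calculation finds a reaction energy in electronic energy between the separate, relaxed molecules of the two sides at B3LYP-D3(BJ)/def2-SVP in the gas phase that comes to -41.5 kcal/mol. The single point that opens the order yields a reaction energy in electronic energy between the separate, relaxed molecules of the two sides at PBE0-D3(BJ)/def2-TZVP//B3LYP-D3(BJ)/def2-SVP in the gas phase that comes to -45.5 kcal/mol. Next in the order stands a reaction energy in electronic energy between the separate, relaxed molecules of the two sides at ωB97M-V/def2-TZVP//B3LYP-D3(BJ)/def2-SVP in the gas phase that comes to -46.9 kcal/mol. The remaining pair comes out as a reaction energy in electronic energy between the separate, relaxed molecules of the two sides at ωB97X-D/6-311+G(d,p)//B3LYP-D3(BJ)/def2-SVP in the gas phase that comes to -44.3 kcal/mol and a reaction energy in electronic energy between the separate, relaxed molecules of the two sides at ωB97X-D/def2-TZVP//B3LYP-D3(BJ)/def2-SVP in the gas phase that comes to -43.0 kcal/mol.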